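The bonds to be made in `C=C[C:7]#[N+:4][O-:2].CCN(C)[C:5]#[N:3]>>C=C[c:7]1[n:4][o:2][c:5](N(C)CC)[n:3]1` are C7-N3 and O2-C5, and no bond of the drawing is broken outright. As drawn, from left to right, this step is a 1,3-dipolar cycloaddition of a nitrile oxide to a cyano group. The nitrile oxide `C=C[C:7]#[N+:4][O-:2]` carries a vinyl group on C7, which is triple-bonded to N4; N4 bears a formal positive charge and is singly bonded to O2, which bears a formal negative charge. The other reactant, `CCN(C)[C:5]#[N:3]`, is a cyanamide: its cyano carbon C5, triple-bonded to N3, is attached to an amine nitrogen that bears one methyl and one ethyl group. C7 and O2 are the two termini of the three-atom unit, and the new bonds join them to N3 and C5 respectively, with the oxygen terminus bonded to the carbon that bears the amine nitrogen. The product `C=C[c:7]1[n:4][o:2][c:5](N(C)CC)[n:3]1` contains a five-membered ring in which N3 is bonded to both C5 and C7. C7-N4 and N3-C5, each triple in its reactant, are drawn there as double bonds. The product carries no formal charge. A solvent model enters by single points alone, on the geometries optimised in the gas phase; every barrier is taken from the separated molecules; the level is B3LYP-D3(BJ)/def2-SVP throughout, and the kind of energy is electronic. For this step a barrier of 6.0 kcal/mol in the gas phase stands beside one of 8.9 kcal/mol in a conductor-like polarizable continuum model of toluene: a change of +2.9 kcal/mol. With 66 steps of this class counted, the shift of the barrier has +2.0 kcal/mol as its median and +1.4 kcal/mol to +2.7 kcal/mol as the span of eight in ten; this step, itself counted, lies above that span. With a further step of the class in view, the barrier in the conductor-like model of toluene is estimated as the one in the gas phase plus 2.0 kcal/mol, plus or minus 0.7 kcal/mol (so far does the span reach from its median); the margin tells how well the one medium's barrier can stand in for the other's, nothing on the continuum model's accuracy. Taking this step as the case, 6.0 kcal/mol plus 2.0 kcal/mol is 8.0 kcal/mol; computed in the conductor-like model of toluene, the barrier is 8.9 kcal/mol, a distance of 0.9 kcal/mol, outside the margin; with nothing added the gap would be 2.9 kcal/mol.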